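How high is the barrier for this step? Let us read the drawing first, where a copper complex meets an iodoisatin: `CN(C)CN1C(=O)C(=O)c2c1ccc[c:4]2[I:3].[Cu:1]<-1(<-[n]2c(-c3cccc[n]31)cccc2)[N:2]1CCCC1=O>>[Cu:1]<-1([I:3])([N:2]2CCCC2=O)([c:4]2c3C(C(N(CN(C)C)c3ccc2)=O)=O)<-[n]2c(-c3[n]1cccc3)cccc2`. In the isatin, I3 sits on C4 of the benzene ring, and C4 is bonded to the ring carbon that carries the ketone. A dimethylaminomethyl group sits on the lactam nitrogen. By the drawing, Cu1-C4 and Cu1-I3 form, and C4-I3 breaks. The step is the cleavage of an aryl-halogen bond at a neutral copper complex, an oxidative addition. The two drawn molecules lie together as one complex at the start. This is one step of the cycle, from a complex treated as formed. At the start Cu1 holds bipyridine and a deprotonated pyrrolidinone. The aryl halide is not yet bound to Cu1 at the start, and its approach is part of the climb. A neural network potential named OrbMol v2 gave structures and energies. All three points were calculated as singlets.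

The forecaster had the drawing, the kind of step, the method and a note on the starting form, and no number. The forecaster judged the metal electron-rich, with bipyridine and above all the anionic N2 pushing its filled orbitals up to feed the antibonding orbital of C4-I3. It reasoned that iodide was the easiest halide to cleave, as the bond was weak and polarizable. It expected the ketone near C4 to stabilise the charge building there at the transition state and to trim the barrier a little, against some added crowding, and it dismissed the aminomethyl group as too remote to matter much. It judged that copper resisted losing electron density, which left the crowded product uphill despite gaining Cu1-C4 and Cu1-I3. It reasoned that weak contacts in the starting minimum added to the cost. As the step ran uphill, it expected a fairly late saddle point, with Cu1-C4 already near its final length and C4-I3 well stretched.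

Here is what the calculation found. OrbMol v2 was fitted to ωB97M-V/def2-TZVPD; a small network taught at this level on similar steps corrected its electronic energies. The electronic energies hold no zero-point energy. Counting starts at the starting minimum, in gas-phase electronic energy, unless noted. The answer to your question is a saddle point 25.8 kcal/mol above the start in electronic energy. One arrangement and conformer of the partners was followed, and a lower one is not ruled out. The guess for the barrier in electronic energy, 22.0 kcal/mol, lay 3.8 kcal/mol too low. The same climb amounts to a barrier that comes to 24.6 kcal/mol in free energy (298 K, one atmosphere, Grimme's treatment of low modes). Thermal terms were taken from the potential without the correction. Counted from the start, the final form is 22.1 kcal/mol higher in electronic energy. On the end minus the start in electronic energy the forecaster offered 6.0 kcal/mol, which is 16.1 kcal/mol too low. In free energy at 298 K, the end minus the start is 19.9 kcal/mol.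

Now the geometry. C4-I3 runs from 2.08 Å through 2.38 Å at the top of the barrier to 3.01 Å. The guess for C4-I3 in the transition structure, 2.45 Å, lay 0.07 Å too long. Cu1-C4 is 2.05 Å at the top of the barrier and 1.90 Å in the final form. For Cu1-C4 at the saddle point the forecast stood at 1.99 Å, 0.06 Å too short. Cu1-I3 is 2.54 Å at the top of the barrier and 2.49 Å in the final form. The remaining distance and angles finish the picture. Cu1-N2 is 1.96 Å at the top of the barrier and 1.90 Å in the final form. At the top of the barrier the angle C4-Cu1-I3 is 61°, in the final form 85°. The angle N2-Cu1-C4 goes from 87° at the top of the barrier to 84° in the final form. At the end of this step one nitrogen of the chelating ligand is held only loosely by copper.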